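`CC[B:2](CC)[CH2:9]/[CH:7]=[CH:1]/OC(F)(F)F>>CC[B:2](CC)[C@@H:1](OC(F)(F)F)[CH:7]=[CH2:9]`

`CC[B:2](CC)[CH2:9]/[CH:7]=[CH:1]/Br>>CC[B:2](CC)[C@@H:1](Br)[CH:7]=[CH2:9]`

Read from left to right, both reactions drawn here are of one class: each is a 1,3-borotropic shift of an allylboron compound.

One substituent separates the two structures: C1 carries a trifluoromethoxy group, bonded through its oxygen, in the trifluoromethoxy member and a bromine atom in the bromo member. Every other atom is common to the pair. Each reactant is a triorganoborane: B2 holds two ethyl groups and the methylene carbon C9, and C9 is bonded to C7, which is joined by a double bond to C1. C1 bears one hydrogen and the varied group. In both reactions B2-C1 forms and B2-C9 breaks, which places boron at the other end of the three-carbon chain. C7-C1 drops to a single bond and C9-C7 rises to a double bond. The varied group stands directly on C1, an atom that takes on a new bond to boron. It stays on C1 in the product, and its own bond to C1 is drawn alike on both sides. Each product is an isomer of its reactant and again an allylboron compound: B2 stands on C1, which bears hydrogen, the varied group and a vinyl group made up of C7 and the terminal methylene C9. C1 is a stereocentre in each product, drawn with one configuration.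

The two barriers have one kind of zero: the reactant at its lowest located minimum; the kind of energy and the medium stay the same throughout: electronic energy, in the gas phase; the energies at both levels rest on the geometries optimised at B3LYP-D3(BJ)/def2-SVP; two barriers that lie 1.0 kcal/mol or less apart count as too close to call.

At B3LYP/def2-SVP the barrier is 16.7 kcal/mol for the trifluoromethoxy member and 18.4 kcal/mol for the bromo member: the trifluoromethoxy member has the lower one, by 1.7 kcal/mol.

The trifluoromethoxy member comes to a barrier of 14.5 kcal/mol at B3LYP-D3(BJ)/def2-SVP, the bromo member to one of 14.7 kcal/mol; at 0.2 kcal/mol apart the two are too close to call.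

The change from B3LYP/def2-SVP to B3LYP-D3(BJ)/def2-SVP moves the trifluoromethoxy member's barrier by -2.2 kcal/mol and the bromo member's by -3.7 kcal/mol: the gap (the bromo member's barrier less the trifluoromethoxy member's) goes from +1.7 kcal/mol to +0.2 kcal/mol and so moves by 1.5 kcal/mol.

Over 90 counted pairs, made of 91 reactions of this class, a single barrier moves by a median of 2.5 kcal/mol, the gap of a pair by a median of 0.8 kcal/mol, signs left aside; eight of ten gaps keep within 1.1 kcal/mol; the order that is called at B3LYP/def2-SVP, in 57 pairs, stands at B3LYP-D3(BJ)/def2-SVP in 52, is turned round in none and is too close to call in 5; the count holds this pair too.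

Should a further pair of this class come up, the estimate of the gap at B3LYP-D3(BJ)/def2-SVP is the gap at B3LYP/def2-SVP, to within 1.1 kcal/mol in eight cases of ten; a single barrier is another matter: its median move, 2.5 kcal/mol, is at least twice the gap's, 0.8 kcal/mol; the 1.1 kcal/mol comes from the spread of the gaps' moves and holds nothing of the error of either level.

The gap of this pair moves by 1.5 kcal/mol, which lies beyond the 1.1 kcal/mol of eight in ten; and the order that is called at B3LYP/def2-SVP cannot be called at B3LYP-D3(BJ)/def2-SVP.

How often such an estimate holds was counted on some computed cases of the class; for further cases it may hold less often.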